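Exam question: how far along its path does the saddle point of this step lie, and where does that place the step among the others of its class?

The groups at the reacting atoms can be read off the structures as drawn: `[CH3:8][OH:4].COC(=O)c1ccc([C:9](C)=[O:7])cc1>>[CH2:8]=[O:4].COC(=O)c1ccc([C@H:9](C)[OH:7])cc1`. The step drawn here, read from left to right, is an uncatalysed transfer of two hydrogens from an alcohol to a carbonyl group.

The alcohol on the left is methanol. Its carbon C8 bears three hydrogens, among them the named H8, and its oxygen O4 bears H4. No carbon group sits on C8. The carbonyl compound is a ketone. Its carbon C9 is doubly bonded to O7 and bears a methyl group and a benzene ring. That ring has six carbons and two substituents, para to each other: the acetyl group of the ketone and a methyl ester group. No labelled atom lies in the ester group, and it is drawn the same on both sides of the arrow.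

The labels give the changes in the bonds. H8 goes from C8 to C9, and H4 goes from O4 to O7, both in the same step. H8-C9 forms and H4-O7 forms. H8-C8 breaks and O4-H4 breaks. C8-O4 rises to a double bond, and C9-O7 drops to a single bond. So two bonds form and two break, and each of the two carbon-oxygen bonds changes its order.

On the right of the arrow stand formaldehyde and a secondary alcohol. C8 keeps its two unnamed hydrogens, and O4 is left with C8 as its one neighbour. C9 now bears the former H8, O7 with the former H4 on it, the methyl group and the ring. These are four different groups, and the product is drawn with a defined configuration at C9. Counting neighbours gives the same account: C9 has three on the left of the arrow and four on the right, while C8 has four on the left and three on the right. O7 has one on the left and two on the right, and O4 has two on the left and one on the right.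

Counted from the complex of the two partners, the energies are electronic, at B3LYP-D3(BJ)/def2-SVP in the gas phase; how far a bond has come is measured by the share made of its change in Wiberg bond order from end to end of the path. 36.9 kcal/mol up to the saddle point, +11.1 kcal/mol from end to end of the path. The saddle point has H8-C9 at 1.36 Å (bond order 0.44), H4-O7 at 1.12 Å (bond order 0.52), H8-C8 at 1.33 Å (bond order 0.48) and O4-H4 at 1.27 Å (bond order 0.36). There the four forming and breaking bonds have come 54% of their way on the mean; in its class, 40 steps computed alike, the median is 51% and eight of ten lie between 47% and 54%: this step lies at the upper edge of that span, within a point of its end. Cut in two at their median reaction energy, +5.8 kcal/mol, these steps part so: the less uphill half has its saddle points at a median of 50%, the other half at 53%: in this class the bonds have come less far at the saddle points of the less uphill steps; this step is of the more uphill half. Its class beside two others computed alike, in the order of their median reaction energies; each gives that median and the median of how far the bonds have come at the saddle points: a loss of carbon dioxide from a dioxazolone to an isocyanate (the Lossen type), 206 steps: -46.1 kcal/mol, 45%; a 1,3-dipolar cycloaddition of a nitrone to an imine, 39 steps: -12.6 kcal/mol, 44%; this step's class, 40 steps: +5.8 kcal/mol, 51%. On a next step of this step's class allow for 4 points to either side of the class's median: eight of ten or more of its steps lie within that; less far the less uphill that next step is.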